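Seeing `COC[C:2]1=[C:10](C)[N:8](c2ccccc2)[C:7](=[O:5])[C:3]1=[O:9]>>COC[C:2](/[C:10](C)=[N:8]/c1ccccc1)=[C:3]=[O:9].[C-:7]#[O+:5]`, the forecaster thought of C7 and O5 leaving the ring as one unit in a single motion. As drawn, from left to right, this step is a loss of carbon monoxide from a pyrrole-2,3-dione to an imidoylketene. C7 carries O5 and is bonded to N8 and to C3. N8-C7 and C7-C3 break, and C7 with O5 ends as carbon monoxide, with C7-O5 rising to a triple bond. In the remaining chain, N8-C10 rises to a double bond, C2-C10 drops to a single bond and C3-C2 rises to a double bond.

Should the two breaking bonds stretch alike? The forecaster reasoned that C7-C3 would be weak because it joins two carbonyl carbons. It expected the onset of ketene conjugation at C3 to reward the stretching of that bond. The forecaster thought of N8-C7 as an amide bond. The nitrogen lone pair should reinforce it through delocalisation toward O5. At the transition state, C7-C3 should therefore be stretched a long way, while N8-C7 should be stretched only modestly.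

What should the step cost? The forecaster reasoned that ketene and imine conjugation would partly offset the loss of two sigma bonds. It concluded that this gain should hold the barrier down.

What should the transition state look like? The forecaster pictured one bond largely broken and the other only beginning to go. It also pictured a ring already losing its integrity. It concluded that the transition state should be central.

What kind of path does the calculation find? The computed saddle point has a single imaginary frequency of 190i cm-1. The path has a single stage.

How long are the breaking bonds? The path opens with N8-C7 measuring 1.41 Å at the reactant end of the path and passes through N8-C7 measuring 2.16 Å at the transition state. The forecast of 1.62 Å for N8-C7 came out 0.54 Å too short. C7 is bound to C3 as well, and the computed structures have C7-C3 measuring 1.56 Å at the reactant end of the path and then C7-C3 measuring 2.31 Å at the transition state. The forecast of 2.15 Å for C7-C3 came out 0.16 Å too short.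

Which of these bonds carries the motion across the saddle point? Of the stretching of the two breaking bonds in the imaginary mode, C7-C3 makes up 63%.

How high is the climb? Energies are given in electronic energy at ωB97M-V/def2-TZVP//B3LYP-D3(BJ)/def2-SVP in the gas phase, unless something else is named, and a barrier is counted from the minimum at the reactant end of the path. In the calculation, keeping the structures of the saddle point and of the minima on both sides as B3LYP-D3(BJ)/def2-SVP gave them, the barrier in electronic energy above the minimum at the reactant end of the path in the gas phase is 43.2 kcal/mol at B3LYP-D3(BJ)/def2-SVP, 40.9 kcal/mol at B3LYP/6-31G(d), 40.8 kcal/mol at B3LYP-D3(BJ)/6-31G(d), 40.5 kcal/mol at M06-2X/def2-TZVP and 41.2 kcal/mol at ωB97M-V/def2-TZVP. The blind forecast of 34.0 kcal/mol for the barrier in electronic energy above the minimum at the reactant end of the path at ωB97M-V/def2-TZVP//B3LYP-D3(BJ)/def2-SVP in the gas phase came out 7.2 kcal/mol too low.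

What separates the two ends of the path? Next comes a reaction energy of 26.3 kcal/mol in electronic energy between the minima at the two ends of the path at ωB97M-V/def2-TZVP//B3LYP-D3(BJ)/def2-SVP in the gas phase.

What do the atoms of the breaking bonds carry? By bond order is meant the Wiberg bond order in the IAO basis, by charge the IAO charge, at B3LYP-D3(BJ)/def2-SVP. The computed charges pair a charge of 0.38 e on C7 at the reactant end of the path with a charge of 0.17 e on C7 at the transition state. The carbon next to it shows a charge of 0.30 e on C3 at the reactant end of the path beside a charge of 0.44 e on C3 at the transition state. The nitrogen shows a charge of -0.16 e on N8 at the reactant end of the path beside a charge of -0.23 e on N8 at the transition state.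

How far have the bonds come at the saddle point? The bond order of N8-C7 at the transition state, 0.26, and that of C7-C3, 0.21, are about the same. Within the chain, the optimised structure has N8-C10 with a bond order of 1.68 at the transition state, C3-C2 with a bond order of 1.50 and C2-C10 with a bond order of 1.12. The two carbonyl units show C7-O5 with a bond order of 2.36 and C3-O9 with a bond order of 1.99. N8-C7 has covered 77% of the way to its product bond order, and C7-C3 has covered 75% of the way to its product bond order. On average the two breaking bonds stand at 76% of their change in bond order. The blind forecast that the transition state would be central does not hold: this is a late transition state.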